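`C/[N:4]=[CH:8]/[CH:9]=[C:7](/[N+](=O)[O-])[CH3:1]`

H1-N4 has to be made and H1-C1 broken in `C/[N:4]=[CH:8]/[CH:9]=[C:7](/[N+](=O)[O-])[CH3:1]>>C[NH:4]/[CH:8]=[CH:9]\[C:7]([N+](=O)[O-])=[CH2:1]`: what is this step, and what does the calculation give for its barrier?

The step drawn here, read from left to right, is a [1,5] sigmatropic shift of hydrogen from a methyl group, cis to the imine carbon and facing the lone pair of nitrogen, to the nitrogen of a 1-azadiene, giving a dienamine.

The reactant is a conjugated chain running N4, C8, C9, C7, with double bonds in C8-N4 and C7-C9. N4 carries a methyl group beside its bond to C8; C8 and C9 carry one hydrogen each; C7 carries a nitro group and the methyl carbon C1, which holds H1. Along the chain, C8-N4 drops to a single bond and C7-C9 drops to a single bond, while C9-C8 rises to a double bond and C1-C7 rises to a double bond. The product bears the former H1 on N4 beside the methyl group, and C1 is now a methylene end on C7.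

Barriers from the reactant at its lowest located minimum, in electronic energy, in the gas phase, on geometries optimised at B3LYP-D3(BJ)/def2-SVP. From B3LYP/def2-SVP to B3LYP-D3(BJ)/def2-SVP this step's barrier goes from 27.5 kcal/mol to 26.5 kcal/mol: by -1.0 kcal/mol. Computed alike, 193 steps of its class show a median move of -0.7 kcal/mol; eight of ten moves range from -1.4 kcal/mol to -0.4 kcal/mol: this step lies inside that span. Take the barrier at B3LYP/def2-SVP of a next step computed alike and add the median of its class; the barrier at B3LYP-D3(BJ)/def2-SVP should lie within 0.7 kcal/mol of that: the sum lay that near in eight of ten or more of the steps counted. Left as they are, this step's two barriers are 1.0 kcal/mol apart; the sum with the median, 26.8 kcal/mol, is 0.3 kcal/mol off, within the allowance. This step is one of the 193 steps counted.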